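In `C1CCC([C@@H]2CC=C(C=O)[C@H](C[CH:9]=[O:7])[C@@]12C)(C)C.O=[C:10]([OH:11])[C@H]1[N:3]([C:2]2=[CH:5]COCC2)CCC1>>CC1([C@H]2[C@]([C@H](C(C=O)=CC2)C[C@H:9]([C@@H:5]2/[C:2](=[N+:3]3\[C@H]([C:10]([O-:11])=O)CCC3)CCOC2)[OH:7])(C)CCC1)C`, C9 and O7 make up the aldehyde group of the two-carbon side chain of the substrate; C9 is bound to the methylene group of that chain. A second aldehyde group of the substrate stands on a ring alkene and bears no labels. In the pyranone proline enamine, C5 is joined by a double bond to C2, and C2 carries N3, the nitrogen of the proline ring. The other neighbour of C5 is the ring methylene group next to the ether oxygen. The ring with that oxygen has six atoms, and the proline ring has five. The carboxylic acid group, made up of C10, O11 and H11, stands on the carbon next to N3. Between the two sides of the equation, C9-C5 forms, O7-H11 forms and H11-O11 breaks. C2-C5 becomes a single bond, N3-C2 turns into a double bond and C9-O7 turns into a single bond. The product as drawn has a positive charge on N3, a negative charge on O11 and a hydroxyl group on C9.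

As drawn, the step is an addition of a proline enamine to an aldehyde.

How high is the barrier of this step? How far does that number move with the kind of energy, and how far with the place from which it is counted?

Throughout, barriers count from the separate molecules, as gas-phase electronic energy, where nothing else is named. The neural network potential OrbMol v2 yielded energies and geometries. For this step the calculation returns a barrier that comes to 5.2 kcal/mol in electronic energy above the separate molecules. The barrier belongs to one initial conformer.

The next kind of energy on hand is the free energy. In the treatment of low modes after Grimme, the entropy of each vibration lies between that of a harmonic oscillator and that of a free rotor, and the softer the vibration, the closer it comes to the rotor, while zero-point energy and enthalpy stay harmonic. Computed this way, the step faces a barrier that comes to 21.4 kcal/mol in free energy (298 K, 1 atm, low modes after Grimme) above the separated molecules. In free energy, the barrier counted from the isolated molecules lies 16.2 kcal/mol above its value in electronic energy.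

From where is the barrier counted? For two partners, the count can begin at the molecules kept apart or at the pair held in contact in one minimum. The same saddle point also carries a barrier that comes to 20.0 kcal/mol in electronic energy above the two partners' complex. Counting from the complex of the two partners instead of the separate molecules puts 14.8 kcal/mol on the electronic barrier. Its free-energy counterpart is a barrier that comes to 21.1 kcal/mol in free energy above the partners' complex.

What remains is where the step leads. This step has a reaction energy that comes to 3.8 kcal/mol in electronic energy between the minima at either end (counted from the reactants' complex, not from the separated molecules). The potential aims to copy ωB97M-V/def2-TZVPD. A shift fitted to DFT on similar steps lowered the energy of the saddle point by three tenths of a kcal/mol. Electronic energies hold no zero-point energy, and a hydrogen moves in this step.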